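A methyl group sits on sulfur, a methyl group and one hydrogen sit on the carbon that carries oxygen, and a pyridine ring sits on the outer carbon of the alkyne in `C[S:4][O:1][C@H:3](C)[C:7]#[C:5]c1cccnc1>>C[S@@:4](=[O:1])[C:5](c1cccnc1)=[C:7]=[CH:3]C`. The step drawn here, read from left to right, is a [2,3]-sigmatropic rearrangement of a propargylic sulfenate to an allenyl sulfoxide. The reactant is a sulfenate ester: S4 bears its methyl group and is joined by a single bond to O1, and O1 is joined to C3. Around C3 stand the hydrogen, the methyl group and C7. C7 and C5 share a triple bond, and C5 is joined to a pyridine ring carbon that has one further carbon between it and the ring nitrogen. The product is a sulfoxide and an allene: C5, C7 and C3 are joined by two double bonds. C5 carries S4 beside the pyridine ring, and C3, at the other end of the allene, carries one hydrogen and a methyl group. The new bond is C5-S4, and C3-O1 is gone. C7-C3 rises to a double bond, and O1-S4 rises to a double bond. C5-C7 is a triple bond on the reactant side and a double bond on the product side. The drawing marks a configuration at C3 in the reactant and at S4 in the product. A reaction energy is the difference between the reactant and the product, each at its lowest located minimum; the geometries come from B3LYP-D3(BJ)/def2-SVP and stay the same at both levels; the energies are electronic, in the gas phase. This step's reaction energy reads 2.1 kcal/mol at M06-2X/def2-TZVP and -0.8 kcal/mol at ωB97M-V/def2-TZVP: a shift of -2.9 kcal/mol; the two levels give the reaction energy opposite signs. Within the class, over 138 counted steps, the median shift is -2.6 kcal/mol and eight of ten fall between -3.4 kcal/mol and -1.9 kcal/mol; among those counted, this step lies inside that span. Given a further step of the class, take 2.6 kcal/mol off its reaction energy at M06-2X/def2-TZVP to estimate the one at ωB97M-V/def2-TZVP, give or take 0.8 kcal/mol (how far that span reaches from its median); what the margin covers is the shift's spread among the counted steps, not the error of either level. On this step: 2.1 kcal/mol less 2.6 kcal/mol gives -0.5 kcal/mol; at ωB97M-V/def2-TZVP the calculation gives -0.8 kcal/mol, a gap of 0.3 kcal/mol, inside the margin; without the median shift the two values lie 2.9 kcal/mol apart.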